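Student: Given `CC(C)O[C:3]1=[CH:6][C@H:2]([SiH3:5])[CH:1]=[CH:7]1>>CC(C)O[C:3]1=[CH:7][C@@H:1]([SiH3:5])[CH:2]=[CH:6]1`, how far along its path does the saddle point of this step lie, and where does that stand among steps of its kind?

Tutor: Start with the bonds that have to be made and broken, reading them off the labels: Si5-C1 forms and Si5-C2 breaks. The step drawn here, read from left to right, is a [1,5]-sigmatropic shift of a silyl group around a cyclopentadiene ring.

Now take the reactant atom by atom. Each molecule has a ring of five carbon atoms, and that ring carries two groups, a silyl group and an isopropoxy group. In the reactant the ring runs from C2 to C1, C7, C3 and C6 and back to C2, with double bonds at C1-C7 and C3-C6. C2 is the one saturated ring carbon: it holds Si5 and one hydrogen. C1 stands directly beside it in the ring and holds one hydrogen and no other group. The silicon atom thus moves between two neighbouring ring carbons, and it keeps its three hydrogens throughout.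

Putting Si5 on C1 requires a new arrangement of the double bonds. C1-C7 drops to a single bond, and C7-C3 rises to a double bond. C3-C6 drops to a single bond, and C2-C6 rises to a double bond. In the product the saturated ring carbon is C1, which holds Si5 and one hydrogen. C1 and C2 are joined by a single bond on both sides of the arrow.

The isopropoxy group sits on C3 through its oxygen atom, and C3 carries no hydrogen. C3 is bonded to neither C1 nor C2: C6 stands between C3 and C2, and C7 stands between C3 and C1. C6 and C7 each carry one hydrogen. The oxygen-bearing carbon is thus one ring atom away from both ends of the shift, yet both of its ring bonds are among those that change. C2 is a stereocentre in the reactant, and C1 is one in the product. Drawn without labels, the two structures share one constitution and differ in the configuration at the ring carbon that bears silicon.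

Energies are electronic, at B3LYP-D3(BJ)/def2-SVP in the gas phase, counted from the minimum at the reactant end of the path; how far a bond has come means the share made of its change in Wiberg bond order between the path's two ends. The barrier comes to 14.0 kcal/mol, the reaction energy to -2.4 kcal/mol. At the saddle point Si5-C1 measures 2.17 Å (bond order 0.43) and Si5-C2 measures 2.15 Å (bond order 0.44). 48%: so far, on the mean, the two forming and breaking bonds have come at the saddle point; over 152 steps of the class, computed alike, the median is 51%, and the middle eight tenths run from 49% to 54%: this step lies at the lower edge of that span. Up to a reaction energy of +1.4 kcal/mol, their median, these steps make up the half with the lower reaction energies, with saddle points at a median of 50%; the other half at 52%: in this class the bonds have come less far at the saddle points of the steps with the lower reaction energies; this step is of the half with the lower reaction energies. Three classes, computed alike and ordered by their median reaction energies, each with that median and, behind it, the median of how far the bonds have come at its saddle points: a 1,3-dipolar cycloaddition of a nitrile ylide to an alkyne, 46 steps: -91.5 kcal/mol, 16%; a cycloreversion of a primary ozonide to a carbonyl oxide and a carbonyl compound, 32 steps: -10.1 kcal/mol, 54%; this step's class, 152 steps: +1.4 kcal/mol, 51%.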